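In `C[N:2]1[C:6](=[O:3])[C:5](=O)[CH:7]=[C:4]1C=O>>C/[N:2]=[C:4](\C=O)[CH:7]=[C:5]=O.[C-:6]#[O+:3]` the bonds that have to go are N2-C6 and C6-C5, and no new bond between atoms has to be made. As drawn, from left to right, this step is a loss of carbon monoxide from a pyrrole-2,3-dione to an imidoylketene.

What is the reactant? It is `C[N:2]1[C:6](=[O:3])[C:5](=O)[CH:7]=[C:4]1C=O`, a five-membered ring that runs through N2, C6, C5, C7 and C4 and back to N2. C6 carries O3 as a carbonyl oxygen. C5 carries a second carbonyl oxygen, one without a label, so the two carbonyl carbons stand side by side in the ring. C7 carries one hydrogen and is joined to C4 by the ring's one carbon-carbon double bond.

What sits on the atoms around the two bonds? N2 bears a methyl group and has C6 and C4 as its ring neighbours. C4 bears a formyl group, stands between N2 and C7, and so lies next to N2, one end of the first bond named. C6 bears nothing beyond O3: its only neighbours are N2, C5 and O3.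

Which fragment leaves? The break of N2-C6 and of C6-C5 frees C6, which keeps O3 and departs as carbon monoxide, `[C-:6]#[O+:3]`. In that structure C6-O3 rises to a triple bond, with a formal negative charge drawn on C6 and a formal positive charge on O3.

What remains of the ring? The other product is `C/[N:2]=[C:4](\C=O)[CH:7]=[C:5]=O`, an open chain that runs from N2 through C4 and C7 to C5. Here N2-C4 rises to a double bond, C7-C4 drops to a single bond, and C5-C7 rises to a double bond. C5 keeps its carbonyl oxygen, so it now stands between two double bonds, one to C7 and one to that oxygen.

Which groups come through unchanged as drawn? The methyl group stays on N2, the formyl group stays on C4, and the hydrogen stays on C7.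

At B3LYP-D3(BJ)/def2-SVP in the gas phase: electronic energies, counted from the minimum at the reactant end of the path; a bond's progress is the share made of its change in Wiberg bond order between the path's two ends.

This step's barrier is 45.4 kcal/mol and its reaction energy +38.4 kcal/mol.

The saddle point in numbers: N2-C6 2.09 Å (bond order 0.32) and C6-C5 2.28 Å (bond order 0.24).

73%: so far, on the mean, the two breaking bonds have come at the saddle point; over 227 steps of the class, computed alike, the median is 74%, and the middle eight tenths run from 71% to 77%: this step lies inside that span.

Of these steps the half with a reaction energy of +38.0 kcal/mol or under has its saddle points at a median of 73%, the other half at 76%: in this class the bonds have come less far at the saddle points of the less uphill steps; this step is of the more uphill half.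

The 167 classes computed alike, cut in three by their median reaction energies: in the most downhill third (-107.9 kcal/mol to -35.0 kcal/mol) the classes' saddle points lie at a median of 26%, in the middle third at 39%, in the third at the uphill end (-7.8 kcal/mol to +38.4 kcal/mol) at 51%; this step's class, at +38.0 kcal/mol, is of the last third; for related steps textbooks know this direction, the more downhill the earlier the saddle point, as the Hammond postulate.

A next step of this step's class has 3 points to allow for around the class's median: eight of ten or more of its steps keep within that; less far the less uphill that next step is. On the same geometries the more reliable ωB97M-V/def2-TZVP gives this step a reaction energy of +29.9 kcal/mol. At ωB97M-V/def2-TZVP the median reaction energy for this step's class would be about +29 kcal/mol in place of +38.0 kcal/mol.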